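Read the groups on the reacting atoms straight off the drawing: `C[C:5]#[N+:7][O-:2].FC(F)(F)/[N:1]=[CH:4]/c1ccccc1>>C[C:5]1=[N:7][O:2][C@H:4](c2ccccc2)[N:1]1C(F)(F)F`. The step drawn here, read from left to right, is a 1,3-dipolar cycloaddition of a nitrile oxide to an imine.

The nitrile oxide is `C[C:5]#[N+:7][O-:2]`, and its reacting part is the three-atom chain C5, N7, O2. C5 carries a methyl group and is drawn with a triple bond to N7. N7 carries the formal positive charge. O2 is the chain's other end: it is joined to N7 by a single bond and carries the formal negative charge.

The imine is `FC(F)(F)/[N:1]=[CH:4]/c1ccccc1`, and its reacting part is the double bond between N1 and C4. N1 carries a trifluoromethyl group. C4 carries one hydrogen and a phenyl ring.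

Each end of the three-atom chain meets one end of that double bond. The carbon end of the chain, C5, meets the imine nitrogen N1, and the oxygen end, O2, meets C4, the carbon with the phenyl ring. Two bonds form: C5-N1 and O2-C4. No bond is marked as broken, and every atom of both molecules ends up in the one product. C5-N7 drops to a double bond. N1-C4 drops to a single bond. At the saddle point the reacting atoms C5, N7, O2, C4 and N1 form a ring of five atoms.

The product is `C[C:5]1=[N:7][O:2][C@H:4](c2ccccc2)[N:1]1C(F)(F)F`, with a new five-membered ring whose one double bond is C5-N7, and with both formal charges gone. C5 now bears the methyl group, N7 and N1. N1 bears the trifluoromethyl group and links C5 to C4. O2 links N7 to C4. C4 bears its hydrogen, the phenyl ring, O2 and N1, and is a stereocentre, drawn in one configuration.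

Both barriers count from the separated molecules, at B3LYP-D3(BJ)/def2-SVP, with geometries and harmonic frequencies of that level, as ideal gases at 298.15 K and 1 atm each; in this class two molecules meet at the saddle point. From electronic to Gibbs free energy a barrier adds three changes: zero-point energy, thermal enthalpy, and entropy times minus the temperature. The barrier goes from 6.6 kcal/mol in electronic energy to 19.1 kcal/mol in free energy: by +12.5 kcal/mol. The entropy term alone comes to +12.4 kcal/mol: at the saddle point two molecules move as one unit, and free motion has turned into vibration. Over 57 counted reactions of the class: a median of +13.4 kcal/mol, +11.7 kcal/mol to +14.5 kcal/mol for four in five; here it lies inside that range. Among these reactions a correction of +13.4 kcal/mol brought the electronic barrier to the one in free energy, within a margin of 1.7 kcal/mol, in at least four cases in five. For this reaction the sum is 20.0 kcal/mol, the computed barrier 19.1 kcal/mol: a gap of 0.9 kcal/mol, inside the margin.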